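`[CoH:1]<-1(<-[C-]#[O+])(<-[C-]#[O+])(<-[CH2:4]=[CH:5]1[C@@H]1OC(c2ccc(C)cc2)=N[C@H]1Sc1ccccc1)<-[C-:3]#[O+]`

On both sides of the step the oxazoline ring stays whole and cobalt stays bonded to C4 and to its carbonyl ligands. The ring hangs from C5, with a tolyl group on the carbon between its oxygen and nitrogen and a phenylsulfanyl group on the carbon bonded to nitrogen. The step runs from a cobalt hydride alkene complex to a cobalt alkyl: `[CoH:1]<-1(<-[C-]#[O+])(<-[C-]#[O+])(<-[CH2:4]=[CH:5]1[C@@H]1OC(c2ccc(C)cc2)=N[C@H]1Sc1ccccc1)<-[C-:3]#[O+]>>[Co:1]([CH2:4][CH2:5][C@@H]1OC(c2ccc(cc2)C)=N[C@H]1Sc1ccccc1)(<-[C-]#[O+])(<-[C-:3]#[O+])<-[C-]#[O+]`

Arrows in the drawing mark atoms through which ligands lend electrons to the metal, and neighbouring carbons with arrows are held side-on as one unit. What sits on the metal? At the start Co1 holds three carbon monoxide ligands. H1 and the alkene carbons C4 and C5 complete the set. What happens here is an insertion of an alkene into a cobalt-hydrogen bond that gives the linear alkyl. C5-H1 forms, and Co1-H1 and Co1-C5 pass into an agostic contact. Behind both geometries and energies stands a neural network potential, OrbMol v2; OrbMol v2 imitates ωB97M-V/def2-TZVPD, and a small network taught at this level on like steps corrected energies and geometries alike. All three points were calculated with paired spins, as a singlet.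

The forecaster was given the structures, the type of step, the method and a remark on the start, and no number. The forecaster read a trigonal bipyramid around cobalt, with H1 axial and the alkene in the equatorial plane, and it reasoned that the alkene, lying at right angles to the cobalt-hydrogen bond, could not take the hydrogen until it had turned and H1 had bent toward C5. It judged that the turn cost the alkene the electrons flowing back to it from the metal, and that this loss made up most of the barrier. It reasoned that the few carbonyls left the alkene firmly gripped, while the migration of the hydrogen itself came easily. It expected the substituent on C5 to add some crowding during the turn without changing the picture much. It noted that the hydrogen went to the substituted carbon while the metal kept the terminal carbon C4, a comfortable place. It judged the product an unsaturated alkyl, probably eased by an agostic contact, and placed the step near neutral or mildly downhill. The forecaster therefore expected a fairly central saddle point that still looked like a metal hydride, with Co1-H1 stretched only a little and C5-H1 still long.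

Gas-phase electronic energy is meant, measured from the first minimum. The calculation shows a climb of 9.4 kcal/mol to the saddle point. The barrier belongs to one starting conformer. How did the forecast fare on that climb? The guess for the barrier, 9.0 kcal/mol, lay 0.4 kcal/mol too low. And the overall balance? The end minus the start comes to 0.6 kcal/mol, and the two count as level.

How far has the hydrogen travelled toward carbon? C5-H1 goes from 1.66 Å in the transition state to 1.16 Å at the end. For C5-H1 at the transition state the guess was 1.70 Å, 0.04 Å too long. What about the bond it leaves? Co1-H1 runs from 1.47 Å through 1.50 Å at the saddle to 1.75 Å. The guess for Co1-H1 at the saddle, 1.53 Å, came out 0.03 Å too long. How does the metal hold C5 meanwhile? Co1-C5 comes to 2.12 Å at the transition state, against 2.07 Å at the start and 2.22 Å at the end. At the saddle point the angle Co1-H1-C5 comes to 84°, and the angle C4-Co1-H1 is 87° in the transition state. And the alkene carbons? C5-C4 is 1.39 Å at the start, 1.40 Å in the transition state and 1.50 Å at the end. At the transition state Co1-C4 is 2.07 Å, at the end 1.97 Å. How far did the alkene turn? At the start the alkene lies across the line from Co1 to H1, and at the saddle point it is still partly turned. Where does the carbonyl C3 go? At the start C3 stands opposite H1 on Co1, and at the end it stands beside H1. Co1-C3 goes from 1.84 Å through 1.79 Å in the transition state to 1.78 Å. What holds the product together at cobalt? At the end H1 and C5 are held by Co1 in an agostic contact that is not drawn.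

What stays open? Zero-point energy is left out of the electronic energies, and a hydrogen moves in this step. Forms with the ligands rearranged were not computed. No other reactive group of the molecule was examined. The earlier and later steps of the cycle were left out. The drawing fixed which carbon ends on cobalt, and the calculation did not choose it.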